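Nothing here is taken on trust, and the account starts from two drawings: `n1[nH][cH:4][cH:2][c:1]1[OH:11]>>N1=[C:1]([O-:11])[CH2:2][CH+:4]N1` is the first reaction, and `C[C:12](C)=[CH:5][NH:10][CH:7]=O>>[H]/[N:10]=[CH:5]\[C:12](C)(C)[CH:7]=O` is the second.

Begin with the named atoms of the first reaction, and check each against the drawing. C1 is the ring carbon that bears the hydroxyl group. O11 is the oxygen of that group, and H11 is the hydrogen on O11. C2 is the ring carbon next to C1, and it carries one hydrogen of its own. C4 is the ring carbon next to C2; it too carries one hydrogen, and its other ring neighbour is a nitrogen that bears a hydrogen. That nitrogen is bonded to a second ring nitrogen, which bears none and closes the ring at C1. The molecule is a pyrazole with a hydroxyl group: a ring of five atoms, three of them carbon and two nitrogen.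

The named atoms of the second reaction lie along an open chain. C12 is an alkene carbon with two methyl groups and no hydrogen. C5 is the other alkene carbon; it carries one hydrogen and is bonded to N10. N10 is a nitrogen with one hydrogen, and it links C5 to C7. C7 is the carbon of a formyl group: it carries one hydrogen and a double bond to an oxygen that has no label. The molecule is a formamide with a branched alkene on its nitrogen.

What does the arrow of the first reaction do? Compare the hydrogens on both sides, atom by atom. On the left O11 carries H11 and C2 carries one hydrogen; on the right O11 carries none and C2 carries two. H11 has gone from oxygen to carbon: O11-H11 breaks and C2-H11 forms. Written with alternating bonds, the ring on the left has a double bond between C2 and C4 and another between C1 and its ring nitrogen. On the right C4-C2 drops to a single bond, and the double bond at C1 stands where it stood. Does the ring survive? The drawing says yes: all five ring atoms are still bonded in the same sequence. What is there at the end that was absent at the start is a ring carbon with two hydrogens at C2, a formal negative charge on O11 and a formal positive charge on C4, while the molecule as a whole stays neutral. At the transition state four of the five named atoms, H11, O11, C1 and C2, form a ring, and C4-C2 lies outside it.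

The arrow of the second reaction shifts a whole group. The formyl carbon C7 leaves N10 and lands on C12: N10-C7 breaks and C12-C7 forms. The group itself comes through unchanged, with its hydrogen and its oxygen. Around it the double bond moves: C12-C5 drops to a single bond and N10-C5 rises to a double bond. N10 and C5 each keep their one hydrogen, and both methyl groups stay on C12. At the end C12 has four carbon neighbours, the two methyl carbons, C5 and C7, and N10 carries a hydrogen and a double bond to C5. An imine and an aldehyde stand on the right of the arrow, and the formamide of the left is gone. The reacting atoms C12, C5, N10 and C7 form a ring of four atoms at the transition state, and all four bonds that change lie in that ring.

Now the two drawings side by side. Each has one bond that forms and one that breaks. Each sends something across to a carbon atom: in the first reaction a lone hydrogen, from oxygen; in the second a formyl group, from nitrogen. The first keeps its ring of five from start to end, and the second stays an open chain. The first reaction's product carries two formal charges, and the second reaction's carries none. The first reactant has four bonds to hydrogen: one on oxygen, one on nitrogen and two on ring carbons. The second has nine: six in the methyl groups and one each on the alkene carbon, the nitrogen and the formyl carbon.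

Count who sits at the changing bonds in each drawing: in the first reaction a hydrogen is among the atoms whose bonds form or break, in the second reaction none is; both start from one molecule and end as one; the two are paired because their electronic barriers lie within 5.0 kcal/mol, their heavy atoms within three, they share no molecule and are not of one class.

Both drawings are built from carbon, nitrogen, oxygen and hydrogen alone, and both are neutral overall. The level is ωB97M-V/def2-TZVP on geometries from B3LYP-D3(BJ)/def2-SVP in the gas phase throughout; each barrier is counted from the minimum at the reactant end of the path. Temperature 298.15 K; zero-point and thermal terms from a frequency calculation at B3LYP-D3(BJ)/def2-SVP. The barrier of the first reaction, kind by kind, in kcal/mol: 77.1 (electronic energy), 72.7 (with zero-point energy), 72.4 (enthalpy), 72.8 (free energy, harmonic, 1 atm), 72.8 (free energy, low modes after Grimme, 1 M). The second reaction's barrier in kcal/mol: electronic energy 74.9; with zero-point energy 72.7; enthalpy 72.5; free energy (harmonic, 1 atm) 73.3; free energy (low modes after Grimme, 1 M) 73.1.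

On each drawing one molecule stands left of the arrow and one stands right of it. A move of the standard state from 1 atm to 1 M changes neither free-energy barrier: one species goes in and one saddle point comes out in each reaction. What is left of the last step once the standard state is set aside, about 0.0 in the first reaction and about -0.1 kcal/mol in the second, is the low modes' treatment after Grimme.

In electronic energy the first reaction's barrier is the higher by 2.2 kcal/mol; in free energy (low modes after Grimme, 1 M) the two lie within 1.0 kcal/mol of each other: the gap has closed to within that mark. Zero-point energy changes the first reaction's barrier less the second's by -2.2, the step to enthalpy by -0.1, the step to free energy by -0.4 and the last step by +0.2 kcal/mol: -2.5 kcal/mol in all, from +2.2 kcal/mol in electronic energy to -0.3 kcal/mol in free energy (low modes after Grimme, 1 M); a plus raises the first reaction's barrier against the second's. The largest of the four parts is that of zero-point energy; that step leads in 74 of every 100 pairs of this kind (a hydrogen at the changing bonds in one reaction alone; both from one molecule to one) drawn as this one is, computed alike, in which one step leads at all. Adding zero-point energy moves the first reaction's barrier by -4.4 and the second reaction's by -2.2 kcal/mol: the first reaction's step is the lower by 2.2 kcal/mol.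

O11-H11, which breaks, sits in the hydroxyl group that hangs from ring carbon C1. In the calculation, the first reaction has four modes above 2,500 cm-1 in the reactant and three at the saddle point; the second has nine and nine; in both the first count equals the number of bonds to hydrogen atoms; O11-H11, the one bond to hydrogen that breaks in the first reaction, stands beside one such mode that is missing at its saddle point; the second reaction has no bond to hydrogen that breaks and keeps every such mode. Bonds to hydrogen on one side, everything else on the other: the modes above 2,500 cm-1 move the first reaction's barrier by -5.7 and the second's by 0.0 kcal/mol: the first reaction's part is the lower by 5.7 kcal/mol; all other modes together move the first's by +1.3 and the second's by -2.2 kcal/mol. Our pair has its moving hydrogen, H11, in the first reaction: the zero-point step is the lower where a hydrogen is among the atoms whose bonds form or break, as in 79 of 100 pairs of this kind; here every pair of the kind is counted, whichever step leads, and only the two zero-point steps are compared. The modes above 2,500 cm-1 are the stretches of the bonds to hydrogen; in the first reaction the hydrogen whose bond breaks has no such stretch at the saddle point, and that stretch's zero-point energy comes off the barrier; the modes above 2,500 cm-1 put 5.7 kcal/mol between the two zero-point steps, and all other modes together take back 3.5 kcal/mol of it.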